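What number does "the barrier" stand for in the step `C[C:1]1=[C:2](c2cccnc2)[CH2:7][CH:4]=[CH:3][CH2:10]1>>C[c:1]1[c:2](-c2cccnc2)[cH:7][cH:4][cH:3][cH:10]1.[H][H]`?

The answer begins with the structures as drawn. C1 carries the methyl group and C2 carries the pyridine ring, and these two ring atoms share a drawn double bond. C7 stands next to C2, on the side of the pyridine ring, and C10 stands next to C1, on the side of the methyl group. Both are ring methylene carbons. C3 and C4 share the second drawn double bond, with C3 bonded to C10 and C4 bonded to C7. The drawn ring of the reactant has six atoms. Two ring paths link C7 and C10, one through C2 and C1, the other through C4 and C3. H7 sits on C7 and H10 sits on C10. As drawn, H7-C7 breaks, C10-H10 breaks, and H7-H10 forms.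

The step drawn here, read from left to right, is a loss of dihydrogen from a cyclohexa-1,4-diene to an arene.

Three questions are open. How high does the saddle point of this step lie above the reactant? How far does that height move when the energies of the same geometries come from other levels? And what energy separates the two ends of the path?

A barrier needs a convention before it can be quoted as a number. Energies are given in electronic energy at ωB97M-V/def2-TZVP//B3LYP-D3(BJ)/def2-SVP in the gas phase, unless something else is named, and a barrier is counted from the reactant at its lowest located minimum. For this step the calculation finds a barrier of 49.3 kcal/mol in electronic energy above the reactant at its lowest located minimum at ωB97M-V/def2-TZVP//B3LYP-D3(BJ)/def2-SVP in the gas phase.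

The second question keeps the geometries and changes the method behind the energy. With the saddle point and the minima on both sides kept as optimised at B3LYP-D3(BJ)/def2-SVP, the barrier in electronic energy above the reactant at its lowest located minimum in the gas phase comes to 45.2 kcal/mol at B3LYP-D3(BJ)/def2-SVP, 45.7 kcal/mol at B3LYP-D3(BJ)/def2-TZVP, 50.9 kcal/mol at M06-2X/6-31G(d), 50.8 kcal/mol at ωB97X-D/def2-TZVP and 49.3 kcal/mol at ωB97M-V/def2-TZVP. Each of these values can now be read against the level on which the geometries were optimised. For the first comparison, going from B3LYP-D3(BJ)/def2-SVP to B3LYP-D3(BJ)/def2-TZVP//B3LYP-D3(BJ)/def2-SVP, in electronic energy in the gas phase, moves the barrier, counted from the reactant at its lowest located minimum, by 0.5 kcal/mol, which counts as about the same. For the second, going from B3LYP-D3(BJ)/def2-SVP to M06-2X/6-31G(d)//B3LYP-D3(BJ)/def2-SVP, in electronic energy in the gas phase, raises the barrier, counted from the reactant at its lowest located minimum, by 5.7 kcal/mol. For the third, going from B3LYP-D3(BJ)/def2-SVP to ωB97X-D/def2-TZVP//B3LYP-D3(BJ)/def2-SVP, in electronic energy in the gas phase, raises the barrier, counted from the reactant at its lowest located minimum, by 5.6 kcal/mol.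

The last question concerns where the step leads, which is to the arene `Cc1ccccc1-c1cccnc1` and dihydrogen `[H][H]`. The step has a reaction energy of -2.5 kcal/mol in electronic energy between the minima at the two ends of the path at B3LYP-D3(BJ)/def2-SVP in the gas phase. It also has a reaction energy of 0.2 kcal/mol in electronic energy between the minima at the two ends of the path at ωB97M-V/def2-TZVP//B3LYP-D3(BJ)/def2-SVP in the gas phase.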